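Let us start with what sits on the reacting carbons in `CCC/[C:4](=[CH:9]\COC[CH:3]=[CH2:7])[CH:5]=[CH2:1]>>CCC[C:4]1=[CH:5][CH2:1][CH2:7][C@H:3]2COC[C@H:9]21`. C4 carries a propyl group and the vinyl unit made of C5 and C1. C9 is joined to C4 by the double bond and also carries a methylene, which runs through an ether oxygen and a second methylene to C3. C3 and C7 are the vinyl end of that chain, with C7 as its terminal methylene. As drawn, from left to right, this step is an intramolecular Diels-Alder reaction. Two bonds form, C9-C3 and C1-C7. C4-C5 gains double-bond character, while C9-C4, C5-C1 and C3-C7 each drop to a single bond. As drawn, the product has a six-membered ring fused to a five-membered ring that holds the oxygen. The transition state we follow is cis at the ring fusion.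

What could we say before any calculation? The forecaster reasoned that a vinyl end lacking any electron-withdrawing group would make a weak electronic match with a diene carrying only an alkyl group. That weak match should push the barrier up. The forecaster expected the tether to spare the translational and rotational cost. The forecaster reasoned that turning pi bonds into sigma bonds should release a great deal of energy. It expected the new cis-fused bicycle and the lost conjugation of the diene to give some of that back.

So how high is the climb? For what comes now, energies are given in electronic energy at ωB97M-V/def2-TZVP//B3LYP-D3(BJ)/def2-SVP in the gas phase and a barrier is counted from the reactant at its lowest located minimum, unless something else is named. The calculation gives a barrier of 25.9 kcal/mol at ωB97M-V/def2-TZVP//B3LYP-D3(BJ)/def2-SVP in the gas phase, in electronic energy, above the reactant at its lowest located minimum. The blind forecast of 23.0 kcal/mol for the barrier in electronic energy above the reactant at its lowest located minimum at ωB97M-V/def2-TZVP//B3LYP-D3(BJ)/def2-SVP in the gas phase turned out 2.9 kcal/mol too low.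

Now we walk through the kinds of energy on the board. With zero-point energy we write a barrier of 26.2 kcal/mol at ωB97M-V/def2-TZVP//B3LYP-D3(BJ)/def2-SVP in the gas phase, in electronic energy with zero-point energy, above the reactant at its lowest located minimum. Enthalpy brings us to a barrier of 25.0 kcal/mol at ωB97M-V/def2-TZVP//B3LYP-D3(BJ)/def2-SVP in the gas phase, in enthalpy, above the reactant at its lowest located minimum. Free energy comes next, with a barrier of 28.5 kcal/mol at ωB97M-V/def2-TZVP//B3LYP-D3(BJ)/def2-SVP in the gas phase, in free energy (harmonic, 1 atm), above the reactant at its lowest located minimum. Turning to the standard state, we have a barrier of 28.5 kcal/mol at ωB97M-V/def2-TZVP//B3LYP-D3(BJ)/def2-SVP in the gas phase, in free energy (harmonic, 1 M), above the reactant at its lowest located minimum.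

The soft vibrations deserve a word. The treatment of low modes after Grimme gives each vibration an entropy between that of a harmonic oscillator and that of a free rotor, closer to the rotor the softer the vibration, while zero-point energy and enthalpy stay harmonic. With that treatment we write a barrier of 27.7 kcal/mol at ωB97M-V/def2-TZVP//B3LYP-D3(BJ)/def2-SVP in the gas phase, in free energy (low modes after Grimme, 1 atm), above the reactant at its lowest located minimum. Its counterpart for the other standard state is a barrier of 27.7 kcal/mol at ωB97M-V/def2-TZVP//B3LYP-D3(BJ)/def2-SVP in the gas phase, in free energy (low modes after Grimme, 1 M), above the reactant at its lowest located minimum.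

Where do we put our zero? Everything so far starts from the lowest minimum of the reactant. The path itself starts from a minimum of its own, and that zero gives us a barrier of 21.9 kcal/mol at ωB97M-V/def2-TZVP//B3LYP-D3(BJ)/def2-SVP in the gas phase, in electronic energy, above the minimum at the reactant end of the path.

Where does the step lead? We find a -38.4 kcal/mol reaction energy at B3LYP-D3(BJ)/def2-SVP in the gas phase, in electronic energy, between the minima at the two ends of the path. We also find a -41.4 kcal/mol reaction energy at ωB97M-V/def2-TZVP//B3LYP-D3(BJ)/def2-SVP in the gas phase, in electronic energy, between the minima at the two ends of the path. Last comes a -42.3 kcal/mol reaction energy at ωB97M-V/def2-TZVP//B3LYP-D3(BJ)/def2-SVP in the gas phase, in electronic energy, between the reactant and the product, each at its lowest located minimum. The blind forecast of -38.0 kcal/mol for the reaction energy in electronic energy between the reactant and the product, each at its lowest located minimum at ωB97M-V/def2-TZVP//B3LYP-D3(BJ)/def2-SVP in the gas phase turned out 4.3 kcal/mol too high.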